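I start with what the forecaster could see: the structures, the bonds that change, the level and the medium. It saw nothing of the calculation itself, so every number was still hidden from it. The reaction as drawn is `[O:6]=[CH2:2].C=C[N:3]([OH:9])[CH3:1]>>C=C[N:3]=[O:9].[OH:6][CH2:2][CH3:1]`. I fix the names at once: partner A is `C=C[N:3]([CH3:1])[OH:9]`, which bears C1, N3, H9 and O9, and partner B is `[CH2:2]=[O:6]`, which bears C2 and O6.

Now I read the drawing. C1 is a methyl carbon on N3, and H9 sits on O9. N3 also carries the vinyl group, and that group stays on it. C2 and O6 are the carbonyl pair. C2-C1 forms and O6-H9 forms. C1-N3 breaks and H9-O9 breaks. That makes two bonds formed and two broken. C2-O6 drops to a single bond, and N3-O9 rises to a double bond. The reacting atoms form a ring of six atoms: C1, N3, O9, H9, O6 and C2. I commit to that list and move on.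

Next comes the forecaster's reasoning. The forecaster pictured one cyclic motion. The forecaster judged the hydrogen transfer between the two oxygens to be the easy part. It expected H9 to sit roughly midway between them. The forecaster judged the methyl migration to be the hard part. It reasoned that saturated carbon would be a poor bridging atom. It expected long, weak partial bonds to N3 and C2. The forecaster thought the vinyl group would help somewhat. It expected partner B to be a good acceptor for the methyl. Even so, the forecaster expected a barrier above those of hydrogen transfers. C1-N3 should be stretched well beyond its normal length. The forecaster pictured both the proton and the methyl near the midpoint. It concluded that the transition state would be central.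

I turn to the energy. Barriers are counted from the complex of the two partners; unless something else is named they are given in electronic energy, in the gas phase, at B3LYP-D3(BJ)/def2-SVP. The calculation gives a barrier in electronic energy above the complex of the two partners at B3LYP-D3(BJ)/def2-SVP in the gas phase that comes to 76.1 kcal/mol. The blind forecast of 45.0 kcal/mol for the barrier in electronic energy above the complex of the two partners at B3LYP-D3(BJ)/def2-SVP in the gas phase lies 31.1 kcal/mol under the calculated value. For the whole step I note a reaction energy in electronic energy between the minima at the two ends of the path at B3LYP-D3(BJ)/def2-SVP in the gas phase that comes to 4.6 kcal/mol.

Where does the energy of the climb go? I begin with the cost of shape. The partners need 85.7 kcal/mol of electronic energy to distort partner A into its transition-state shape at B3LYP-D3(BJ)/def2-SVP in the gas phase. Next comes 9.6 kcal/mol of electronic energy to distort partner B into its transition-state shape at B3LYP-D3(BJ)/def2-SVP in the gas phase. Against these costs stands an electronic interaction energy of -29.4 kcal/mol between the two distorted partners at the transition state at B3LYP-D3(BJ)/def2-SVP in the gas phase.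

Now the geometry, one bond at a time. I take the breaking carbon bond: the path starts from C1-N3 at 1.45 Å at the reactant end of the path and reaches C1-N3 at 2.26 Å at the transition state. The forecast of 2.10 Å for C1-N3 is 0.16 Å shorter than the calculated value. The new carbon bond ends the path as C2-C1 at 1.52 Å at the product end of the path, and the optimised saddle has C2-C1 at 2.17 Å at the transition state. On the hydrogen, I look at the oxygen it leaves: the path holds H9-O9 at 0.98 Å at the reactant end of the path, then H9-O9 at 1.09 Å at the transition state. The bond to the receiving oxygen ends the path as O6-H9 at 0.97 Å at the product end of the path, and the optimised saddle has O6-H9 at 1.32 Å at the transition state. The forecast of 1.20 Å for O6-H9 is 0.12 Å shorter than the calculated value.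

I need one convention now: the bond orders are of Wiberg's kind, in the IAO basis and the charges are IAO charges. Does charge move between the partners? In the calculation, partner A has given up 0.17 e of charge at the transition state, and partner B has taken up 0.17 e of charge at the transition state.

How far has each bond come? On the carbon side, C1-N3 has made 61% of its change in bond order at the transition state, and C2-C1 has made 42% of its change in bond order. On the hydrogen side, H9-O9 has made 32% of its change in bond order, and O6-H9 has made 31% of its change in bond order. On average the four forming and breaking bonds stand at 42% of their change in bond order. The blind forecast that the transition state would be central holds: the saddle point is central. With the geometries unchanged, a better level, ωB97M-V/def2-TZVP, gives this step a barrier of 85.2 kcal/mol.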